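Question: for the shift of the carboxyl group in `C/[N:7]=[N+:8](\[C:6](=O)O)[CH-:2]C>>C/[N:7]=[N:8]/[CH:2](C)[C:6](=O)O`, describe how the changing bonds develop along the computed path, where the transition state lies, and how high the barrier is.

Answer. Begin at the reactant end, with every bond still as drawn. The reactant `C[CH-:2]/[N+:8](=[N:7]/C)[C:6](=O)O` has a positively charged nitrogen, N8, that carries three neighbours: the carboxyl carbon C6, the negatively charged carbon C2, and the nitrogen N7, to which it is drawn with a double bond. C2 bears a hydrogen and a methyl group, and N7 bears a methyl group. In the product `C/[N:7]=[N:8]/[CH:2](C)[C:6](=O)O` the formal charges are gone. The carboxyl carbon now sits on C2, and N8 keeps only C2 and N7 as neighbours.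

Reading the two structures against each other gives the bonds that matter. C2-C6 forms. C6-N8 breaks. C2, C6 and N8 are the three corners of a ring at the transition state, and N7 lies outside that ring. The carboxyl group moves from one atom to the atom next to it, and C2 stays attached to N8 throughout.

Three things are open. Where on the path does the transition state lie? Do the new bond and the old bond change at one pace, or does one of them run in front of the other? How high is the barrier?

Two conventions are needed for what comes next. For the energies, the level is B3LYP-D3(BJ)/def2-SVP in the gas phase and the energies are given in electronic energy, unless something else is named; a barrier is counted from the minimum at the reactant end of the path. For the bonds, by bond order is meant the Wiberg bond order in the IAO basis.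

Now follow the carboxyl carbon from N8 toward C2. The place to look is the top of the energy profile, where C6 is held by both of its partners, and the things to read there are the two distances from C6 and the two bond orders. The calculation finds that at 34% of the stretch of the path in which the bonds change the electronic energy at B3LYP-D3(BJ)/def2-SVP in the gas phase is 23.0 kcal/mol above the minimum at the reactant end of the path, with C2-C6 at 1.88 Å (bond order 0.43), C6-N8 at 1.54 Å (0.72). As for the place of the saddle point, the transition state comes at 34% of the stretch of the path in which the bonds change.

Beyond the top, keep watching the same two contacts of C6, and ask how much of the tie to N8 is left and what the tie to C2 has become. On the product side of the profile, at 76% of the stretch of the path in which the bonds change the electronic energy at B3LYP-D3(BJ)/def2-SVP in the gas phase is 1.3 kcal/mol above the minimum at the reactant end of the path, with C2-C6 at 1.59 Å (bond order 0.84), C6-N8 at 1.90 Å (0.17).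

The question of pace has its own computed answer: along the path C6-N8 lags behind C2-C6.

What remains is the height of the climb. The path's own top corresponds to a 23.0 kcal/mol barrier in electronic energy above the minimum at the reactant end of the path at B3LYP-D3(BJ)/def2-SVP in the gas phase. With the energy recomputed on the same geometries, the result is a 22.4 kcal/mol barrier in electronic energy above the minimum at the reactant end of the path at ωB97M-V/def2-TZVP//B3LYP-D3(BJ)/def2-SVP in the gas phase.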